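Start with what you can read off the drawing, here the phenoxy member: `C[C@@:8]1(Oc2ccccc2)[CH2:5][C:9](=O)[CH2:3]1>>C[C:8](Oc1ccccc1)=[CH2:3].O=[C:9]=[CH2:5]`. You see a four-membered ring of C8, C5, C9 and C3. C9 carries the carbonyl oxygen, and C8 carries a methyl group and a phenoxy group. Which bonds must go? Two ring bonds break, C5-C8 and C3-C9, and the ring falls apart into `[CH2:3]=[C:8](C)Oc1ccccc1` and `[CH2:5]=[C:9]=O`. C8-C3 rises to a double bond, and C5-C9 rises to a double bond.

Now make one change. The trifluoromethyl member, `C[C:8]1(C(F)(F)F)[CH2:5][C:9](=O)[CH2:3]1`, has a trifluoromethyl group on C8 in place of the phenoxy group, and everything else stays as drawn. In one member an oxygen atom is bonded to C8, in the other a carbon atom. Where does that put the change? It sits directly on C8, one end of the breaking bond C5-C8. C3 is a neighbour of C8, and C3-C9 is the other breaking bond.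

So you have two questions. What happens to the barrier, and what happens at the transition state?

Take the barrier. Unless something else is named, an energy here is an electronic energy at ωB97M-V/def2-TZVP on geometries from B3LYP-D3(BJ)/def2-SVP in the gas phase and a barrier is counted from the reactant at its lowest located minimum. With the group swapped, from the phenoxy member to the trifluoromethyl member the barrier in electronic energy above the reactant at its lowest located minimum at ωB97M-V/def2-TZVP//B3LYP-D3(BJ)/def2-SVP in the gas phase goes up by 15.7 kcal/mol, from 48.2 kcal/mol to 63.9 kcal/mol.

Now the transition states. Charges are IAO charges and bond orders are Wiberg bond orders in the IAO basis, at B3LYP-D3(BJ)/def2-SVP. The group stands on C8, and the bond to ask about is C5-C8. How far along is it, set against C3-C9? At the transition state of the phenoxy member, C3-C9 is less advanced than C5-C8, and C5-C8 is further along than C3-C9 at the transition state of the trifluoromethyl member. How evenly do the two bonds change? In the calculation, the synchronicity at the transition state of the phenoxy member, 0.35, is smaller than that at the transition state of the trifluoromethyl member, 0.68. Where does the saddle point stand on the path? The transition state is central in both members.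

Turn to the atom that carries the swapped group. What charge sits on C8? The charge on C8 at the transition state of the phenoxy member, 0.33 e, is more positive than that at the transition state of the trifluoromethyl member, 0.07 e. And its two neighbours in the ring, C5 and C3? The charge on C5 at the transition state of the trifluoromethyl member, -0.40 e, is more positive than that at the transition state of the phenoxy member, -0.44 e, and the charge on C3 at the transition state of the trifluoromethyl member, -0.30 e, is more positive than that at the transition state of the phenoxy member, -0.33 e.

Where does the step end, once the two molecules have separated? The reaction energy in electronic energy between the separate, relaxed molecules of the two sides at ωB97M-V/def2-TZVP//B3LYP-D3(BJ)/def2-SVP in the gas phase for the trifluoromethyl member, 28.3 kcal/mol, is higher than that for the phenoxy member, 23.8 kcal/mol.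

One last look at the two breaking bonds: how far have they come on average? The mean share of their change in bond order that the two breaking bonds have made at the transition state of the phenoxy member, 43%, is smaller than that at the transition state of the trifluoromethyl member, 54%. Does that mean share go along with the barrier here?

In this pair the lower barrier in electronic energy above the reactant at its lowest located minimum at ωB97M-V/def2-TZVP//B3LYP-D3(BJ)/def2-SVP in the gas phase goes with the smaller mean share of their change in bond order that the two breaking bonds have made at the transition state.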